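The trimethylsilyl reactant is `C[Si](C)(C)[C:2]1=[C:3](C#N)[C@H:6]2O[C@@H:5]1[CH:9]=[CH:7]2`: C2 carries the trimethylsilyl group, and C3 carries a cyano group. In the 2-methoxyphenyl member, `COc1ccccc1[C:2]1=[C:3](C#N)[C@H:6]2O[C@@H:5]1[CH:9]=[CH:7]2`, a 2-methoxyphenyl ring stands on C2 and all else is the same. C2 and C3 share the ring double bond, and each is joined to a bridgehead atom: C2 to C5, C3 to C6. The step is drawn as `C[Si](C)(C)[C:2]1=[C:3](C#N)[C@H:6]2O[C@@H:5]1[CH:9]=[CH:7]2>>C[Si](C)(C)[C:2]#[C:3]C#N.o1[cH:6][cH:7][cH:9][cH:5]1`. C6-C3 and C5-C2 break, furan leaves, and the double bond between C2 and C3 becomes a triple bond. The group that varies stands on an atom that loses a bond.

What should this one change do? The forecaster reasoned that the 2-methoxyphenyl ring would conjugate with the double bond of the reactant. It argued that the cyano group would add a push-pull stabilization to that array. The forecaster mistakenly judged that this stabilization would have to be surrendered as the ring opens, though the 2-methoxyphenyl and cyano groups in fact stay conjugated through the triple bond. The trimethylsilyl group was thought to offer no such conjugation. The forecaster thought that silicon would sit well on the linear carbon of the alkyne. The silyl reactant would then be less stabilized, and its transition state should share favourable features of the product. The forecaster expected the trimethylsilyl member to have the lower barrier, and it also guessed the size of the gap.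

Unless something else is named, an energy here is an electronic energy at ωB97M-V/def2-TZVP on geometries from B3LYP-D3(BJ)/def2-SVP in the gas phase, and a barrier is counted from the reactant at its lowest located minimum. On the ordering of the two members: the blind forecast that the trimethylsilyl member would have the lower barrier holds: the barrier in electronic energy above the reactant at its lowest located minimum at ωB97M-V/def2-TZVP//B3LYP-D3(BJ)/def2-SVP in the gas phase for the trimethylsilyl member, 32.9 kcal/mol, is lower than that for the 2-methoxyphenyl member, 40.5 kcal/mol. The blind forecast of 2.0 kcal/mol for the gap by which the trimethylsilyl member would lie below the other, both barriers taken in electronic energy above the reactant at its lowest located minimum at ωB97M-V/def2-TZVP//B3LYP-D3(BJ)/def2-SVP in the gas phase, came out 5.6 kcal/mol too small. In the calculation, the barrier in electronic energy above the reactant at its lowest located minimum at ωB97M-V/def2-TZVP//B3LYP-D3(BJ)/def2-SVP in the gas phase of the trimethylsilyl member lies 7.6 kcal/mol below that of the 2-methoxyphenyl member.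

What do the two transition states look like, bond by bond? By bond order is meant the Wiberg bond order in the IAO basis, by charge the IAO charge, at B3LYP-D3(BJ)/def2-SVP. The group stands on C2. The bond to ask about is C5-C2, and with it the two bridgehead atoms. The two members are about the same in the share of its change in bond order that C5-C2 has made, the charge on C6 and the charge on C5, all at the transition state.

The other bond to break is C6-C3, at the atom with the cyano group. Here C6-C3 stands at 61% of its change in bond order at the transition state of the trimethylsilyl member, and C6-C3 stands at 66% of its change in bond order at the transition state of the 2-methoxyphenyl member.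

What charge sits on the two atoms that end up in the triple bond? The charge on C2 at the transition state of the trimethylsilyl member, -0.29 e, is more negative than that at the transition state of the 2-methoxyphenyl member, -0.01 e. At the other end of that bond, the charge on C3 at the transition state of the 2-methoxyphenyl member, -0.13 e, is more negative than that at the transition state of the trimethylsilyl member, -0.10 e.

Where does each step end, with furan and the alkyne apart? For the step as a whole, the reaction energy in electronic energy between the separate, relaxed molecules of the two sides at ωB97M-V/def2-TZVP//B3LYP-D3(BJ)/def2-SVP in the gas phase for the 2-methoxyphenyl member, 18.0 kcal/mol, is higher than that for the trimethylsilyl member, 10.8 kcal/mol.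

One comparison of barriers remains: the barrier in electronic energy above the reactant at its lowest located minimum at B3LYP-D3(BJ)/def2-SVP in the gas phase for the trimethylsilyl member, 26.6 kcal/mol, is lower than that for the 2-methoxyphenyl member, 33.4 kcal/mol.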